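What does the step drawn here do to its bonds, and what barrier does it have?

The groups at the reacting atoms can be read off the reaction as drawn, `C/[N:1]=[C:9](C(F)F)/[CH:3]=[CH:6]\[O:4][Si:8](C)(C)C>>C[N:1](/[C:9](C(F)F)=[CH:3]\[CH:6]=[O:4])[Si:8](C)(C)C`. On the left, Si8 carries three methyl groups and is bonded to O4. O4 sits on C6, which bears one hydrogen and is joined by a double bond to C3. C3 also bears one hydrogen and is bonded to C9. C9 carries a difluoromethyl group and is joined by a double bond to N1, and N1 carries a methyl group. The five atoms O4, C6, C3, C9 and N1 form an open chain, with the trimethylsilyl group at its oxygen end and the nitrogen at the other end.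

The step drawn here, read from left to right, is a 1,5-shift of a silyl group from oxygen to nitrogen.

Both sides are neutral, and the two species are isomers with open chains; neither holds a ring. One bond forms and one breaks, and the other four change their order. N1-Si8 forms and O4-Si8 breaks, while the silicon keeps its three methyl groups. C9-C3 rises to a double bond, and C6-O4 rises to a double bond. N1-C9 drops to a single bond, and C3-C6 drops to a single bond. In the product, N1 bears the methyl group, the trimethylsilyl group and C9, all through single bonds. C9 keeps its difluoromethyl group, and O4 is now the oxygen of an aldehyde group at C6, which keeps its hydrogen.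

Gas phase, electronic energies, barriers from the reactant at its lowest located minimum; the geometries come from B3LYP-D3(BJ)/def2-SVP. This step's barrier is 10.3 kcal/mol at B3LYP-D3(BJ)/def2-SVP and 11.2 kcal/mol at ωB97M-V/def2-TZVP: it moves by +0.9 kcal/mol. Among the 45 steps of its class computed alike the median move is 0.0 kcal/mol; between -0.7 kcal/mol and +1.3 kcal/mol lie eight of ten: this step lies inside that span. A small median move, 0.0 kcal/mol: what counts on a next step of this class computed alike is the allowance, 1.3 kcal/mol around the barrier at B3LYP-D3(BJ)/def2-SVP with the median added: it held in eight of ten or more of these steps. For this step too the sum came within the allowance: 10.3 kcal/mol, 0.9 kcal/mol from its barrier at ωB97M-V/def2-TZVP; with nothing added the two barriers lie 0.9 kcal/mol apart; this step is itself among the 45 steps counted.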